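The forecaster thought at once of a ring closure. In `C/[C:1](O)=[C:9](N)\[N:3]=[C:8](/N)O` a chain runs from C1 through C9 and N3 to C8, drawn with a carbon-carbon double bond at one end and a carbon-nitrogen double bond at the other. In `C[C:1]1(O)[C:8](N)(O)[N:3]=[C:9]1N` the two ends are joined, so a ring of four atoms closes, and the one double bond that remains is drawn between C9 and N3.

What must the bonds do? C8-C1 forms. C9-C1 drops to a single bond, C9-N3 rises to a double bond, and C8-N3 drops to a single bond. C1 bears a methyl and a hydroxy group, C8 an amino and a hydroxy group, C9 an amino group.

How hard should the closure be? The forecaster reasoned that the open chain is conjugated and at ease, and that the small ring would be costly to build. It reasoned that the transition state would have to pay for the lost conjugation and for the twist that brings the two chain ends into contact. The forecaster argued that the hydroxy and amino groups would stabilise the open chain and thereby make the climb steeper. A high barrier was expected.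

Where on the path should the transition state lie? The forecaster assumed that the step would cost energy overall. It reasoned that the transition state should then look like the ring rather than the chain. The forming bond was expected to be still long, yet within reach of overlap between the two end carbons.

Now the calculation, beginning with geometry. At the saddle point the reacting atoms form a ring of four atoms, and the calculation gives a C8-C1 distance of 2.19 Å at the transition state, against a C8-C1 distance of 1.59 Å at the product end of the path.

How far have the bonds changed there? A convention is needed: bond orders are Wiberg bond orders in the IAO basis and charges are IAO charges, at B3LYP-D3(BJ)/def2-SVP. The calculation gives a bond order of 0.38 for C8-C1 at the transition state, and C8-C1 has covered 41% of the way to its product bond order. Around the ring it gives a bond order of 1.21 for C9-C1, a bond order of 1.41 for C9-N3 and a bond order of 1.23 for C8-N3. As for the course of the changes, along the path the bonds change in one stage.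

Do the end carbons change in charge? On C1 the calculation gives a charge of 0.16 e on C1 at the reactant end of the path and a charge of 0.06 e on C1 at the transition state. On C8 it gives a charge of 0.43 e on C8 at the reactant end of the path and a charge of 0.41 e on C8 at the transition state.

How high is the climb? For the energies, barriers are counted from the minimum at the reactant end of the path; unless something else is named they are given in electronic energy, in the gas phase, at ωB97M-V/def2-TZVP//B3LYP-D3(BJ)/def2-SVP. The calculation gives a barrier of 35.8 kcal/mol in electronic energy above the minimum at the reactant end of the path at ωB97M-V/def2-TZVP//B3LYP-D3(BJ)/def2-SVP in the gas phase. With other functionals, on this one geometry the barrier in electronic energy above the minimum at the reactant end of the path in the gas phase comes to 36.7 kcal/mol at B3LYP-D3(BJ)/def2-SVP, 38.1 kcal/mol at M06-2X/def2-TZVP and 35.8 kcal/mol at ωB97M-V/def2-TZVP. For the step from chain to ring the calculation gives a reaction energy of 2.9 kcal/mol in electronic energy between the minima at the two ends of the path at ωB97M-V/def2-TZVP//B3LYP-D3(BJ)/def2-SVP in the gas phase.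

What became of the forecast, item by item? On the forming bond: the blind forecast of 2.15 Å for C8-C1 at the transition state came out 0.04 Å too short, which counts as a hit. On the place of the transition state along the path: the blind forecast that the transition state would be late does not hold: this is a central transition state. On the barrier: the blind forecast of 42.0 kcal/mol for the barrier in electronic energy above the minimum at the reactant end of the path at ωB97M-V/def2-TZVP//B3LYP-D3(BJ)/def2-SVP in the gas phase came out 6.2 kcal/mol too high.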